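What exactly changes between the two sides of this step?

Take the drawing and look at the groups on and next to the reacting atoms: `CCC/[C:4](=[CH:8]/[CH:5]=[N:7]/C)[O:1][C:2](C)=O>>CCC[C:4](/[CH:8]=[CH:5]\[N:7](C)[C:2](C)=O)=[O:1]`. As drawn, from left to right, this step is a 1,5-shift of an acyl group from oxygen to nitrogen.

On the reactant side stands an open chain, an acetate ester of an enol with an imine at the other end. O1 sits on C4 and carries the acetyl group, whose carbon is C2; C2 bears a methyl group and a carbonyl oxygen. C4 also bears a propyl group and is double-bonded to C8. C8 and C5 each carry one hydrogen and are joined by a single bond. C5 is double-bonded to N7, and N7 bears a methyl group.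

On the product side stands an open chain with a ketone at one end and an amide at the other. N7-C2 is the new bond, and N7 now bears the acetyl group beside its methyl group. O1-C2 breaks. C4-O1 rises to a double bond, the carbonyl of the ketone. C8-C4 drops to a single bond. C5-C8 rises to a double bond. N7-C5 drops to a single bond.

One set of geometries, optimised at B3LYP-D3(BJ)/def2-SVP, serves both levels; all energies are electronic energies in the gas phase; a reaction energy is the difference between the reactant and the product, each at its lowest located minimum. This step's reaction energy is -11.5 kcal/mol at B3LYP-D3(BJ)/def2-SVP and -8.5 kcal/mol at ωB97M-V/def2-TZVP; the shift is +3.0 kcal/mol. For this class (156 counted steps), the same change of level shifts the reaction energy by +2.6 kcal/mol in the median, by +0.7 kcal/mol to +3.4 kcal/mol in eight of ten; among those counted, this step lies inside that span. For a further step in this class, the class's rule gives its reaction energy at ωB97M-V/def2-TZVP as the one at B3LYP-D3(BJ)/def2-SVP plus 2.6 kcal/mol, allowing 1.9 kcal/mol (how far the span above reaches from its median); that margin is on the change of level alone. Applied to this step, the rule turns -11.5 kcal/mol into -8.9 kcal/mol (plus 2.6 kcal/mol), where ωB97M-V/def2-TZVP gives -8.5 kcal/mol, 0.4 kcal/mol away, inside the margin.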